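Let us begin with what the drawings give us, and with what sits on the reacting atoms: `C[N+:4](=[CH2:7])[CH2-:9].c1coc([C:2]#[CH:3])n1>>C[N:4]1[CH2:7][CH:3]=[C:2](c2ncco2)[CH2:9]1`. On the left we have the ylide, with a methyl group on N4. In the drawing N4 bears the positive charge, C7 is double-bonded to it and C9 bears the negative charge. The alkyne carbon C3 carries a hydrogen, and C2 carries the oxazol-2-yl ring. C7-C3 forms and C9-C2 forms, and the product ring has five atoms. C3-C2 is triple on the left and double on the right, and N4-C7 goes from double to single. Now we write the second reaction beneath it: `C[N+:4](=[CH2:7])[CH2-:9].COC(=O)C[C:2]#[CH:3]>>COC(=O)C[C:2]1=[CH:3][CH2:7][N:4](C)[CH2:9]1`. The same atom C2 now carries a (methoxycarbonyl)methyl group. The change sits directly on an atom that gains a bond.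

What might we say with only these drawings in hand? The forecaster reasoned that this barrier would depend chiefly on the height of the alkyne's empty orbital. It reasoned that the methylene would cut the ester off from the triple bond. It expected that alkyne to behave like an alkyl alkyne. The oxazol-2-yl ring should conjugate with the triple bond and should lower the empty orbital. The forecaster concluded that the oxazol-2-yl member would have the lower barrier and that the gap would stand clear of the noise of substituent effects.

One convention for the board: unless the sentence names something else, read every energy as electronic energy at ωB97M-V/def2-TZVP on geometries from B3LYP-D3(BJ)/def2-SVP in the gas phase and every barrier as measured from the separated molecules. On the two barriers, the blind forecast that the oxazol-2-yl member would have the lower barrier holds: the barrier in electronic energy above the separated molecules at ωB97M-V/def2-TZVP//B3LYP-D3(BJ)/def2-SVP in the gas phase for the (methoxycarbonyl)methyl member, -2.4 kcal/mol, is higher than that for the oxazol-2-yl member, -3.9 kcal/mol. The blind forecast of 3.5 kcal/mol for the gap by which the oxazol-2-yl member would lie below the other, both barriers taken in electronic energy above the separated molecules at ωB97M-V/def2-TZVP//B3LYP-D3(BJ)/def2-SVP in the gas phase, came out 2.0 kcal/mol too large, which counts as a hit. Going from the (methoxycarbonyl)methyl group to the oxazol-2-yl ring on C2, the barrier in electronic energy above the separated molecules at ωB97M-V/def2-TZVP//B3LYP-D3(BJ)/def2-SVP in the gas phase of the oxazol-2-yl member lies 1.5 kcal/mol below that of the (methoxycarbonyl)methyl member.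

We now open up the two transition states. Bond orders are Wiberg bond orders in the IAO basis and charges are IAO charges, at B3LYP-D3(BJ)/def2-SVP. The transition state is early in both members. The varied group stands on C2. The next bond to ask about is C9-C2. For this bond, the share of its change in bond order that C9-C2 has made at the transition state of the (methoxycarbonyl)methyl member, 17%, is larger than that at the transition state of the oxazol-2-yl member, 10%. We turn to C7-C3 and to the carbons C7 and C2, and here the two members are about the same in the share of its change in bond order that C7-C3 has made, the charge on C7 and the charge on C2, all at the transition state. Within one member, at the transition state of the (methoxycarbonyl)methyl member, C7-C3 and C9-C2 are about equally far along.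

Where does each step end? In the calculation, the reaction energy in electronic energy between the separate, relaxed molecules of the two sides at ωB97M-V/def2-TZVP//B3LYP-D3(BJ)/def2-SVP in the gas phase for the (methoxycarbonyl)methyl member, -89.0 kcal/mol, is higher than that for the oxazol-2-yl member, -93.7 kcal/mol.

That leaves the charges on C9 and C3. On the first of these carbons, the charge on C9 at the transition state of the oxazol-2-yl member, -0.30 e, is more positive than that at the transition state of the (methoxycarbonyl)methyl member, -0.33 e. On the second, the charge on C3 at the transition state of the oxazol-2-yl member, -0.20 e, is more positive than that at the transition state of the (methoxycarbonyl)methyl member, -0.25 e.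

Does the charge on C3 go along with the barrier here?

In this pair the lower barrier in electronic energy above the separated molecules at ωB97M-V/def2-TZVP//B3LYP-D3(BJ)/def2-SVP in the gas phase goes with the less negative charge on C3 at the transition state.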